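`C[C:9]([CH:3]=[CH2:6])=[CH2:8].C[CH:7]=[S:2]`

Study notes, drawing first: a methyl group sits on C9, next to the methylene end C8 of the diene, and a second methyl group sits on C7, the thiocarbonyl carbon of the other partner: `C[C:9]([CH:3]=[CH2:6])=[CH2:8].C[CH:7]=[S:2]>>C[C:9]1=[CH:3][CH2:6][C@@H:7](C)[S:2][CH2:8]1`. As drawn, from left to right, this step is a hetero-Diels-Alder reaction of a diene with a thiocarbonyl compound.

The left side holds two molecules: isoprene, with its methylene ends C6 and C8, and thioacetaldehyde, where C7 carries one hydrogen besides its methyl group and is double-bonded to S2. The right side holds one molecule, a six-membered ring of five carbons and one sulfur. Two bonds form: C6-C7 and C8-S2. Three double bonds are gone as such: C7-S2, C6-C3 and C9-C8 each drop to a single bond. C3-C9 rises to a double bond, the one double bond of the product. In the product C7 carries hydrogen, methyl, C6 and S2, and it is drawn as a single stereocentre.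

The two levels differ in how the energy is computed, not in the structures: the geometries are those of B3LYP-D3(BJ)/def2-SVP; the energies are electronic, in the gas phase; each reaction energy is taken between the separate, relaxed molecules of the two sides. This step's reaction energy is -41.7 kcal/mol at B3LYP-D3(BJ)/def2-SVP and -43.5 kcal/mol at ωB97M-V/def2-TZVP; the shift is -1.8 kcal/mol. Among the 160 steps counted for this class, the median shift is -3.8 kcal/mol and eight of ten fall between -5.9 kcal/mol and -1.6 kcal/mol; this step, one of those counted, lies inside that span. Given a further step of the class, its reaction energy at B3LYP-D3(BJ)/def2-SVP less 3.8 kcal/mol stands for the one at ωB97M-V/def2-TZVP; 2.2 kcal/mol is the margin (how far that span reaches from its median); it is the shift's spread that the margin measures: how near either level comes to the true value is another matter; in this class the margin exceeds half of the median shift (2.2 kcal/mol against 3.8 kcal/mol): eight of ten counted steps shift the same way, by anything from -5.9 kcal/mol to -1.6 kcal/mol, so the rule gives the direction rather than the size. This step by the rule: -41.7 kcal/mol less 3.8 kcal/mol comes to -45.5 kcal/mol, where ωB97M-V/def2-TZVP gives -43.5 kcal/mol; the difference, 2.0 kcal/mol, is inside the margin; if the 3.8 kcal/mol is left out, the gap comes to 1.8 kcal/mol, which is less: this step fares better without the rule.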